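In `C[C@@:1]1(c2ccc(Br)cc2)[CH2:7][C:9](=O)[O:5]1>>C[C:1](c1ccc(Br)cc1)=[CH2:7].O=[C:9]=[O:5]`, two bonds have to break, C7-C9 and C1-O5. The step drawn here, read from left to right, is a loss of carbon dioxide from a beta-lactone ([2+2] cycloreversion to an alkene). The reactant `C[C@@:1]1(c2ccc(Br)cc2)[CH2:7][C:9](=O)[O:5]1` is a lactone with a four-membered ring of three carbons and one oxygen. C1, the ring carbon bound to O5, carries a methyl group and a para-bromophenyl group, and it is drawn as a stereocentre with a defined configuration. C7 is a methylene carbon that links C1 to C9. C9 is the carbonyl carbon of the cyclic ester group, with a doubly bonded oxygen outside the ring and a single bond to O5. Two separate molecules stand on the product side. The alkene `[CH2:7]=[C:1](C)c1ccc(Br)cc1` contains C1 and C7: C7-C1 rises to a double bond, C7 becomes a methylene end, and C1 is no longer a stereocentre. Carbon dioxide, `O=[C:9]=[O:5]`, contains C9 and O5: O5-C9 rises to a double bond, and C9 now has two double bonds to oxygen. Both double bonds of the product side join atoms that are already singly bonded in the ring of the reactant, and no pair of atoms unbonded on the left is bonded on the right. The comparison is of electronic energies in the gas phase; the geometries come from B3LYP-D3(BJ)/def2-SVP and stay the same at both levels; by reaction energy is meant the difference between the separate, relaxed molecules of the two sides. The reaction energy of this step is -8.7 kcal/mol at B3LYP-D3(BJ)/def2-SVP, -7.2 kcal/mol at ωB97M-V/def2-TZVP; that is a shift of +1.5 kcal/mol. Among the 172 steps counted for this class, the median shift is +1.2 kcal/mol, with eight of ten between +0.3 kcal/mol and +1.7 kcal/mol; this step, one of those counted, lies inside that span. With a further step of this class in hand, add 1.2 kcal/mol to its reaction energy at B3LYP-D3(BJ)/def2-SVP to estimate the one at ωB97M-V/def2-TZVP; 0.9 kcal/mol is the margin (how far that span reaches from its median); the margin tells how well the one level can stand in for the other in this class, not how accurate either is. On this step: -8.7 kcal/mol plus 1.2 kcal/mol gives -7.5 kcal/mol, against -7.2 kcal/mol at ωB97M-V/def2-TZVP, 0.3 kcal/mol away, inside the margin.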